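A: Start with the groups in `Brc1ccc([C:3](=[S:8])[O:6][c:2]2ccccc2)cc1>>Brc1ccc([C:3]([S:8][c:2]2ccccc2)=[O:6])cc1`. C2 is a ring carbon of an unsubstituted phenyl group and is bonded to O6. O6 is bonded to C3, and C3 also carries S8 through a double bond and a phenyl ring with bromine at its para position.

B: So the reacting atoms form a chain of C2, O6, C3 and S8. What name does the step take?

A: As drawn, from left to right, this step is a 1,3 shift of an aryl group from oxygen to sulfur in O-aryl thiono compounds.

B: Which bonds have to change in the drawing?

A: C2-S8 forms and C2-O6 breaks. At C3, O6-C3 rises to a double bond and C3-S8 drops to a single bond.

B: That leaves the open questions. How long are the two bonds at C2 at the saddle point, and what are their end values?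

A: The migrating carbon starts with a C2-O6 distance of 1.39 Å at the reactant end of the path, and the path finishes with a C2-S8 distance of 1.78 Å at the product end of the path. The optimised saddle point has 2.29 Å for C2-S8 and 1.88 Å for C2-O6 at the transition state.

B: How far has each bond come?

A: Bond orders are Wiberg bond orders in the IAO basis and charges are IAO charges, at B3LYP-D3(BJ)/def2-SVP. The calculation finds C2-S8 with a bond order of 0.53 at the transition state and C2-O6 with a bond order of 0.42. C2-S8 has covered 52% of the way to its product bond order, and C2-O6 has covered 55% of the way to its product bond order.

B: Which of the two has come further?

A: C2-O6 and C2-S8 are about equally far along at the transition state. The saddle point is central, and along the path the bonds change in one stage.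

B: And the two bonds at C3?

A: The saddle point has O6-C3 with a bond order of 1.45 at the transition state and C3-S8 with a bond order of 1.35.

B: What happens to the charge on the two chalcogen atoms as the aryl group moves between them?

A: O6 carries -0.28 e on O6 at the reactant end of the path and -0.37 e on O6 at the transition state. On S8 the values are -0.14 e on S8 at the reactant end of the path and -0.04 e on S8 at the transition state.

B: How high is the climb to that point?

A: Energies are given in electronic energy at ωB97M-V/def2-TZVP//B3LYP-D3(BJ)/def2-SVP in the gas phase and a barrier is counted from the minimum at the reactant end of the path, unless something else is named. The calculation gives a barrier that comes to 43.5 kcal/mol in electronic energy above the minimum at the reactant end of the path at ωB97M-V/def2-TZVP//B3LYP-D3(BJ)/def2-SVP in the gas phase.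

B: And where does the step end?

A: It ends with a reaction energy of -10.8 kcal/mol in electronic energy between the minima at the two ends of the path at ωB97M-V/def2-TZVP//B3LYP-D3(BJ)/def2-SVP in the gas phase.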